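What did the forecaster have in front of it? Two drawn reactants, `C=[CH2:9]` and `C=C[NH:4]N`, two drawn products, `[H][H]` and `C=C[N:4](N)[CH:9]=C`, and the list of bonds that change. No energy and no distance was on view. From the drawings alone anyone can read the bookkeeping: C9-H9 breaks and N4-H4 breaks, while H4-H9 forms and N4-C9 forms, and the four reacting atoms make a ring of four at the transition state.

How did the reasoning go from there? The forecaster pictured a four-centre exchange of two sigma bonds for two others. It reasoned that nothing polar would drive the step, and that both hydrogens should be roughly neutral. In the forecaster's view such a tight ring with poorly matched orbitals should cost a great deal of energy. The forecaster thought that the lone pair on N4 might begin bonding to C9 and would trim the cost somewhat. It reasoned that the products should lie above the reactants, so the transition state was expected to be late. The forecaster therefore expected H4-H9 to be close to its length in dihydrogen, and it expected C9-H9 to be clearly stretched.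

Before any number can be weighed, what has to be known is whose numbers they are and of what kind.

The energies are electronic energies at B3LYP-D3/TZVP in the gas phase, each side as the set optimised it, each molecule on its own: the energies and the saddle point come from the RGD1 data set, which assigned the saddle point to this reaction with a trained classifier and reports no path followed from it at a DFT level. Ours are the bond orders (Wiberg, IAO basis) and the IAO charges, at B3LYP-D3(BJ)/def2-SVP on the set's geometries.

What does the ring look like at the saddle point? The geometry has H4-H9 at 1.52 Å and N4-C9 at 1.51 Å and C9-H9 at 1.84 Å and N4-H4 at 1.07 Å at the transition state. Distances alone leave open how much bonding each contact carries. On the two forming bonds: the bond order of N4-C9 at the transition state, 0.88, is larger than that of H4-H9, 0.15. On the two breaking bonds: the bond order of C9-H9 at the transition state, 0.31, is smaller than that of N4-H4, 0.67.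

How far has each bond come between the reactant picture and the product picture? On the forming pair: N4-C9 has made 86% of its change in bond order at the transition state, and H4-H9 has made 15% of its change in bond order. On the breaking pair: C9-H9 has made 68% of its change in bond order, and N4-H4 has made 25% of its change in bond order. For the ring as a whole, the four forming and breaking bonds have made 49% of their change in bond order on average, and the calculation gives a synchronicity of 0.61 at the transition state.

Are the two hydrogens alike in charge? The calculation puts -0.43 e on H9 at the transition state and 0.28 e on H4. Contrary to the forecast that both hydrogens would be roughly neutral, H9 came out more negative than that and H4 more positive. The two heavy atoms of the ring carry -0.05 e on C9 and 0.00 e on N4.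

How high is the saddle point? The calculation gives an 87.0 kcal/mol barrier above the separate reactants. Where do the products stand? The calculation gives a reaction energy of 10.8 kcal/mol. For the way back it gives a reverse barrier above the separate products that comes to 76.2 kcal/mol.

Now the items one at a time. On the energy: the blind forecast of 95.0 kcal/mol for the barrier came out 8.0 kcal/mol too high. On the dihydrogen contact: the blind forecast of 0.95 Å for H4-H9 at the transition state came out 0.57 Å too short. On the vinylic bond to hydrogen: the forecast of 1.50 Å for C9-H9 came out 0.34 Å too short. On the place of the saddle point between the two sides: the blind forecast that the transition state would be late does not hold: the saddle point is central.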